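`CCC(=O)[C:3]1=[CH:1][CH2:2][S:9](=O)(=O)[C@H:4]1C`

A propanoyl group sits on C3 and a methyl group on C4 in the step `CCC(=O)[C:3]1=[CH:1][CH2:2][S:9](=O)(=O)[C@H:4]1C>>CCC(=O)/[C:3]([CH:1]=[CH2:2])=[CH:4]/C.O=[S:9]=O`. As drawn, from left to right, this step is a cheletropic loss of sulfur dioxide from a 3-sulfolene to a diene.

The reactant, `CCC(=O)[C:3]1=[CH:1][CH2:2][S:9](=O)(=O)[C@H:4]1C`, is a five-membered ring with a single sulfur atom, S9, which carries two oxygens. C2 is a methylene carbon bonded to S9. C4 is bonded to S9 from the other side and is a stereocentre as drawn. The ring's one carbon-carbon double bond is C3-C1, with the propanoyl group attached directly to C3 as a ketone.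

The product side holds two separate molecules. One is the open-chain diene `CCC(=O)/[C:3]([CH:1]=[CH2:2])=[CH:4]/C`, whose four chain carbons run C2, C1, C3, C4. The other is sulfur dioxide, `O=[S:9]=O`, made up of S9 and its two oxygens.

Two bonds break: C2-S9 and C4-S9. No bond forms between atoms that were unbonded in the reactant. C2-C1 rises to a double bond and C3-C4 rises to a double bond, while C1-C3 drops to a single bond. C2 ends up as the methylene end of the diene. The stereocentre at C4 is gone, and the new double bond C3-C4 has a drawn geometry instead: the propanoyl group and the methyl group stand on opposite sides of it.

The class is one in which one molecule becomes two; the geometries, the harmonic frequencies and the energies all come from one level, B3LYP-D3(BJ)/def2-SVP in the gas phase; both reaction energies are differences between the separate, relaxed molecules of the two sides, product side less reactant side; free energies are for ideal gases at 298.15 K, each species at 1 atm. A correction of -16.8 kcal/mol leads from this step's reaction energy of 12.5 kcal/mol in electronic energy to -4.3 kcal/mol in free energy. One molecule ends as two, so vibration has turned into free motion: the entropy term alone comes to -14.2 kcal/mol; beside the entropy term stands -2.6 kcal/mol of zero-point energy and thermal enthalpy. Whatever the class, over 8,144 computed steps in which one molecule becomes two, the largest with 24 non-hydrogen atoms, the median of the corrections is -15.1 kcal/mol and four in five fall between -17.1 kcal/mol and -13.3 kcal/mol; a step of an unknown class can go by this: take 15.1 kcal/mol off its electronic reaction energy, give or take 2.0 kcal/mol. That margin comes from the steps counted, most of which lose a small molecule, and does not hold for every class: many steps that split a molecule take off about 18 kcal/mol. Narrowed to this class (493 counted steps) the median correction is -16.5 kcal/mol and four in five fall between -17.4 kcal/mol and -15.9 kcal/mol; this step lies inside that range. For a further step of the class: take 16.5 kcal/mol off its electronic reaction energy to obtain the one in free energy; margin 0.9 kcal/mol, that range's farthest reach from its median; the margins told here describe the correction's spread, not the reaction energy's accuracy. Worked on this step, the rule by the count of molecules gives -2.6 kcal/mol; computed: -4.3 kcal/mol; 1.7 kcal/mol apart, inside the count's margin of 2.0 kcal/mol. By the class's median, 12.5 kcal/mol less 16.5 kcal/mol, the estimate for this step is -4.0 kcal/mol: a gap of 0.3 kcal/mol to the computed -4.3 kcal/mol, inside the class's margin of 0.9 kcal/mol; on this step the class's rule is the closer of the two. On the same geometries the more reliable ωB97M-V/def2-TZVP gives this step an electronic reaction energy of +20.8 kcal/mol. In free energy that makes +4.0 kcal/mol, which is uphill, not downhill.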